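I start with what sits next to the metal. `[Au+:1]<-1(<-[C:5](C)#[C:2]1c1cc(C(c2ccc(N)cc2)(O)c2ccc(cc2)N)ccc1[NH2:3])<-[P:4](c1ccccc1)(c1ccccc1)c1ccccc1>>[Au:1]([C:2]1c2c(ccc(C(c3ccc(cc3)N)(O)c3ccc(cc3)N)c2)[NH2+:3][C:5]=1C)<-[P:4](c1ccccc1)(c1ccccc1)c1ccccc1`. The ligands on Au1 at the start include triphenylphosphine. Au1 also holds the alkyne C2-C5 side-on. C5 carries a methyl group, and C2 carries an aryl ring. That ring bears the amino nitrogen N3 on the carbon beside the one joined to C2. Further round the ring I find a carbinol carbon with a hydroxyl group and a pair of aminophenyl rings. What happens here is the closure of a five-membered ring by a neighbouring heteroatom on a gold-bound alkyne. As drawn, C5-N3 forms, and Au1-C5 breaks. Behind the energies and geometries stands OrbMol v2, which is a neural network potential. In the end form, N3 is an ammonium group inside a fused ring system, and Au1 stays on C2.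

The forecaster had the drawing, the kind of step, the method and a note on the starting form, but no number. The forecaster pictured the phosphine keeping the gold cationic enough to pull electron density from the triple bond, with its bulk clear of the closing ring. N3 seemed a fair nucleophile, its lone pair only partly tied up by the ring, yet it had to reach C5, and that endo closure demanded a strong bend in the alkyne. It reasoned that the methyl on C5 helped a little by carrying positive charge, and it judged gold already biased toward C2, beside the aryl group. The forecaster judged that the strained approach and the growing ammonium charge in the gas phase still pointed to a moderate barrier, with the remote diaryl carbinol mostly a spectator. The top was placed about midway, with gold slipping toward a sigma bond at C2 as it left C5. For the finish, the forecaster weighed a pi bond traded for strong carbon-nitrogen and gold-vinyl sigma bonds plus a fused ring against charge concentrated on an acidic ammonium and some leftover ring strain, and settled on a modest release of energy.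

Now I turn to what the calculation found. I take the geometry first. C5-N3 moves from 2.33 Å at the top to 1.53 Å at the finish. The guess for C5-N3 at the saddle point, 2.05 Å, lay 0.28 Å too short. Au1-C5 moves from 2.28 Å at the outset to 2.86 Å at the top and to 3.17 Å at the finish. The forecast of 2.80 Å for Au1-C5 in the transition state came out 0.06 Å too short. Then I check the alkyne and the gold. At the top C2-C5 reads 1.26 Å; it is 1.23 Å at the outset and 1.33 Å at the finish. At the outset Au1-C2 is 2.26 Å, at the top 2.10 Å, at the finish 2.06 Å. At the top the angle Au1-C2-C5 comes to 114°; it is 76° at the outset and 136° at the finish. Au1-P4 is 2.30 Å at the outset, 2.30 Å at the top and 2.31 Å at the finish. The angle P4-Au1-C2 is 165° both at the top and at the finish.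

OrbMol v2 approximates ωB97M-V/def2-TZVPD; a small network trained at this level on like steps corrected the electronic energies. I take the energies next. The system bears a single positive charge, with no counterion. Zero-point energy is left out of the electronic energies. Energies are gas-phase electronic energy, measured from the starting form. I read a barrier of 13.2 kcal/mol. The barrier comes from one starting conformer. For the barrier the forecast came to 14.0 kcal/mol, 0.8 kcal/mol too high. Counted from the start, the final form is 6.6 kcal/mol lower. For end minus start the guess came to -8.0 kcal/mol, 1.4 kcal/mol too low. Last, I note a return barrier of 19.8 kcal/mol.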